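The bonds to be made in `O=[C:6]=[C:9](OC(F)(F)F)OC(F)(F)F.FC(F)(F)[C:8]#[CH:3]>>O=[C:6]1[C:9](OC(F)(F)F)(OC(F)(F)F)[C:8](C(F)(F)F)=[CH:3]1` are C9-C8 and C6-C3. As drawn, C9-C6 drops to a single bond and the triple bond C3-C8 becomes a double bond, while the carbon-oxygen double bond on C6 stays in place. As drawn, from left to right, this step is a [2+2] cycloaddition of a ketene with an alkyne to a cyclobutenone. Partner A is `O=[C:6]=[C:9](OC(F)(F)F)OC(F)(F)F`, which bears C6 and C9, and partner B is `[CH:3]#[C:8]C(F)(F)F`, which bears C3 and C8.

In partner A, C6 carries the carbonyl oxygen and C9 carries two trifluoromethoxy groups. In partner B, C8 carries the trifluoromethyl group and C3 carries a hydrogen. Each new bond joins a carbon of partner A to a carbon of partner B. The drawn product has a four-membered ring. Three questions are open from these structures: do the two new bonds come into being in one event, which partner gives electrons, and what does it cost to reach the saddle point?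

How long are the two new bonds at the transition state? The optimised structure has C9-C8 at 2.72 Å and C6-C3 at 1.76 Å at the transition state. For comparison, the calculation has C9-C8 measuring 1.53 Å at the product end of the path and C6-C3 measuring 1.50 Å. The charges are IAO charges and the bond orders are of Wiberg's kind, in the IAO basis, at B3LYP-D3(BJ)/def2-SVP. Which of the two has come further? C6-C3 has covered 52% of the way to its product bond order at the transition state, whereas C9-C8 has covered 16% of the way to its product bond order. Along the path C9-C8 lags behind C6-C3. The path has a single stage, with a synchronicity of 0.47 at the transition state. Where does the saddle point lie between the two ends? The two forming bonds have made 34% of their change in bond order on average at the transition state, and the transition state is early.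

Which partner gives electrons at that point? Partner B has given up 0.20 e of charge at the transition state, and partner A has taken up 0.20 e of charge at the transition state. Among the frontier orbitals of the two partners, the gap from the HOMO of partner B to the LUMO of partner A at B3LYP-D3(BJ)/def2-SVP, 6.1 eV, is smaller than the gap from the HOMO of partner A to the LUMO of partner B at B3LYP-D3(BJ)/def2-SVP, 7.1 eV.

How high is the climb? The setting, unless another is named: electronic energy, PBE0-D3(BJ)/def2-TZVP//B3LYP-D3(BJ)/def2-SVP, the gas phase, with a barrier measured from the complex of the two partners. For this step the calculation gives a 17.4 kcal/mol barrier in electronic energy above the complex of the two partners at PBE0-D3(BJ)/def2-TZVP//B3LYP-D3(BJ)/def2-SVP in the gas phase. What does it cost to bend each partner into its shape at the saddle point? The electronic distortion energy of partner B at B3LYP-D3(BJ)/def2-SVP in the gas phase, 6.3 kcal/mol, is smaller than that of partner A, 23.7 kcal/mol. And where does the step end? The path closes with a reaction energy of -58.0 kcal/mol in electronic energy between the minima at the two ends of the path at PBE0-D3(BJ)/def2-TZVP//B3LYP-D3(BJ)/def2-SVP in the gas phase. With the geometries unchanged, a better level, ωB97M-V/def2-TZVP, gives this step a barrier of 25.7 kcal/mol and a reaction energy of -53.7 kcal/mol.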